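The reaction as drawn is `C[N:4]1[C:6](=[O:3])[C:1](=O)[CH:9]=[C:2]1c1ccccc1Cl>>C/[N:4]=[C:2](\c1ccccc1Cl)[CH:9]=[C:1]=O.[C-:6]#[O+:3]`. As drawn, from left to right, this step is a loss of carbon monoxide from a pyrrole-2,3-dione to an imidoylketene. The reactant `C[N:4]1[C:6](=[O:3])[C:1](=O)[CH:9]=[C:2]1c1ccccc1Cl` is a ring of five atoms: N4, C6, C1, C9 and C2. N4 carries a methyl group and is bonded to C6 and C2 in the ring. C6 is a ring carbonyl carbon, double-bonded to O3, and its neighbour C1 is a second carbonyl carbon, giving two carbonyl groups side by side. On its other side C1 is joined to C9, which bears one hydrogen and is double-bonded to C2. C2 carries a phenyl ring with a chlorine atom on the carbon next to the point of attachment. C6 is held in the ring by two single bonds, N4-C6 and C6-C1, and both of these break in this step. C6 and O3 come away as carbon monoxide, `[C-]#[O+]`, drawn with a triple bond between them. The ring opens to the chain `C/[N:4]=[C:2](/[CH:9]=[C:1]=O)c1ccccc1Cl`. In this chain N4-C2 rises to a double bond, C9-C2 drops to a single bond and C1-C9 rises to a double bond. C1 now bears two double bonds, one to C9 and one to its oxygen, and N4 bears a double bond to C2. In this class one molecule passes through the saddle point; its barriers here are measured from the reactant at its lowest located minimum, at B3LYP-D3(BJ)/def2-SVP, gas phase, on that level's own geometries and harmonic frequencies. Vibrations keep half a quantum each even at absolute zero: the zero-point energy; its change on the way to the saddle point goes into the barrier. This step's barrier is 44.8 kcal/mol in electronic energy and 41.3 kcal/mol with zero-point energy: a correction of -3.5 kcal/mol. 220 steps counted for the class: a median correction of -3.5 kcal/mol, four in five between -3.7 kcal/mol and -3.2 kcal/mol; this step's correction lies inside that range. With only the electronic barrier of a further step in hand: take off 3.5 kcal/mol, keep 0.3 kcal/mol as margin; at least four of five counted steps lay inside. Here: 41.3 kcal/mol with the median correction, 41.3 kcal/mol by the calculation: 0.0 kcal/mol apart, inside the margin.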